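A: The bonds to settle in `C1CCC([C@:6]2([N+:7](=[O:4])[O-:9])CCC[CH2:3]2)C1>>[O:4]=[N:7][OH:9].C1CCC([C:6]2=[CH:3]CCC2)C1`: H3-O9 has to form, and H3-C3 and C6-N7 have to break.

B: What sits on those atoms?

A: The reactant holds two five-membered rings joined by a single bond. C6 carries the nitro group and the cyclopentyl ring. C3 is its neighbour in the ring and carries H3. O9 is the nitro oxygen with the formal negative charge, and C3-C6 is drawn double in the product. The step drawn here, read from left to right, is a five-centre loss of nitrous acid from a nitroalkane.

B: Does H3 reach O9 while C6-N7 is still intact, or does C6-N7 part with H3 still on C3? Is there an intermediate at all?

A: By bond order is meant the Wiberg bond order in the IAO basis, by charge the IAO charge, at B3LYP-D3(BJ)/def2-SVP. Along the path the bonds change in one stage, and along the path H3-C3 and H3-O9 change together.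

B: What distances does the saddle point have, and from what start?

A: The optimised structure starts with H3-C3 measuring 1.10 Å at the reactant end of the path and C6-N7 measuring 1.56 Å. Next comes the saddle point, with H3-O9 at 1.29 Å and H3-C3 at 1.34 Å and C6-N7 at 2.33 Å at the transition state.

B: How far has each bond come there?

A: At the transition state, C6-N7 is further along than H3-O9, and C6-N7 is further along than H3-C3 at the transition state. In numbers, C6-N7 has covered 79% of the way to its product bond order at the transition state. The three forming and breaking bonds have made 62% of their change in bond order on average, and the saddle point is late.

B: Does the nitrogen take up electrons as C6-N7 parts?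

A: The calculation assigns N7 with a charge of 0.54 e at the reactant end of the path and N7 with a charge of 0.25 e at the transition state.

B: And the ring bond that is drawn double in the product?

A: The saddle point carries a bond order of 1.38 for C3-C6 at the transition state.

B: How high is the pass?

A: Unless something else is named, an energy here is an electronic energy at ωB97X-D/def2-TZVP on geometries from B3LYP-D3(BJ)/def2-SVP in the gas phase and a barrier is counted from the minimum at the reactant end of the path. The calculation gives a barrier that comes to 42.0 kcal/mol above the minimum at the reactant end of the path, in electronic energy at ωB97X-D/def2-TZVP//B3LYP-D3(BJ)/def2-SVP in the gas phase.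

B: Where does the step end?

A: The path ends with a reaction energy of 14.3 kcal/mol between the minima at the two ends of the path, in electronic energy at ωB97X-D/def2-TZVP//B3LYP-D3(BJ)/def2-SVP in the gas phase.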